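`C[CH2:9][OH:3].COc1ccccc1[C:8](C(F)F)=[O:5]>>C[CH:9]=[O:3].COc1ccccc1[C@H:8](C(F)F)[OH:5]`

`C[CH2:9][OH:3].Fc1c(F)c(F)c([C:8](C(F)F)=[O:5])c(F)c1F>>C[CH:9]=[O:3].Fc1c(F)c(F)c([C@H:8](C(F)F)[OH:5])c(F)c1F`

As drawn, from left to right, either reaction is an uncatalysed transfer of two hydrogens from an alcohol to a carbonyl group.

Both reactions share the same alcohol, ethanol, with the same labels: C9 is the carbon that bears the oxygen, O3 is that oxygen, H3 is the hydrogen on O3, and H9 is one of the two hydrogens on C9. Both also share the same kind of carbonyl partner, a ketone whose carbonyl carbon C8 is double-bonded to O5 and carries a difluoromethyl group and a benzene ring. In both members, two bonds form and two break. H9-C9 breaks and H9-C8 forms, which moves H9 from C9 to C8. O3-H3 breaks and H3-O5 forms, which moves H3 from O3 to O5. C9-O3 rises to a double bond, and C8-O5 drops to a single bond. The one group that is changed is the aryl group on C8. In the 2-methoxyphenyl member, the ring has a methoxy group on the carbon next to the ring carbon joined to C8. In the pentafluorophenyl member, each of the five other ring carbons bears a fluorine. This group sits directly on C8, an atom that gains a bond to the former H9. Both members give acetaldehyde, made up of C9, O3 and the methyl group of ethanol. The second product of each is a secondary alcohol, in which C8 bears the former H9, a hydroxyl group made of O5 and the former H3, the difluoromethyl group and the aryl group of that member.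

The energies in both media rest on the geometries optimised in the gas phase; both members' barriers are counted from the separated molecules; at 1.0 kcal/mol or less a gap counts as too close to call; the numbers compared are electronic energies at B3LYP-D3(BJ)/def2-SVP.

The 2-methoxyphenyl member's barrier stands at 15.9 kcal/mol and the pentafluorophenyl member's at 15.2 kcal/mol in the gas phase; with 0.7 kcal/mol between the two, the barriers are too close to call.

In a conductor-like polarizable continuum model of acetonitrile, the 2-methoxyphenyl member has a barrier of 19.7 kcal/mol and the pentafluorophenyl member one of 17.8 kcal/mol: the two lie 1.9 kcal/mol apart, and the pentafluorophenyl member has the lower barrier.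

The 2-methoxyphenyl member's barrier moves by +3.8 kcal/mol from the gas phase to the conductor-like model of acetonitrile, the pentafluorophenyl member's by +2.6 kcal/mol; the gap between the two, counted as the pentafluorophenyl member's barrier less the 2-methoxyphenyl member's, changes from -0.7 kcal/mol to -1.9 kcal/mol, by 1.2 kcal/mol.

Over 251 counted pairs, made of 227 reactions of this class, barriers move by 2.4 kcal/mol in the median, gaps by 0.4 kcal/mol, each taken without its sign; in eight of ten pairs the gap moves by 0.9 kcal/mol at most; among the 135 pairs with a called gap in the gas phase the order is the same in the conductor-like model of acetonitrile for 110, the other way round for none and too close to call for 25; this pair is one of those counted.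

Turning to a further pair of the class, the gap in the gas phase carries over to the conductor-like model of acetonitrile as it is, within 0.9 kcal/mol in eight cases of ten; a barrier by itself moves by 2.4 kcal/mol in the median, at least twice as far as a gap (0.4 kcal/mol); none of these numbers says how accurate the continuum model is.

Here the gap moves by 1.2 kcal/mol, which is beyond the allowance of 0.9 kcal/mol; too close to call in the gas phase, the pair's order is called in the conductor-like model of acetonitrile: the pentafluorophenyl member has the lower barrier.

How often such an estimate holds was counted on some computed cases of the class; for further cases it may hold less often.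

The gas-phase barriers are better taken from ωB97M-V/def2-TZVP, which on the same geometries gives 24.6 kcal/mol for the 2-methoxyphenyl member and 24.2 kcal/mol for the pentafluorophenyl member.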